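Which bonds have to change in `C[C:9]1(C)[C:1](=O)[O:5][C@@H:6]1C1CC1>>C[C:9](C)=[C:1]=O.C1CC1[CH:6]=[O:5]`? Two bonds break, C9-C6 and O5-C1, and no new bond forms between atoms that were apart. C9-C1 rises to a double bond, and C6-O5 rises to a double bond. Look at the left side and you can see where all this happens. The four-membered ring of `C[C:9]1(C)[C:1](=O)[O:5][C@@H:6]1C1CC1` runs C9, C1, O5, C6 and back to C9. C9 carries two methyl groups, C1 carries a second oxygen, doubly bonded, and C6 carries a hydrogen and a cyclopropyl group. Cut the ring at both breaking bonds and you are left with two molecules: `C[C:9](C)=[C:1]=O`, which holds C9 and C1, and `[O:5]=[CH:6]C1CC1`, which holds C6 and O5. As drawn, from left to right, this step is a [2+2] cycloreversion of a beta-lactone to a ketene and a carbonyl compound.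

Now, what did the calculation do with this step? The saddle point and the minima on both sides were optimised at B3LYP-D3(BJ)/def2-SVP, and that is the geometry's own level. Every other level you meet today is a single point on those same geometries. So two questions are open. What does each of the other levels do to the barrier, and how high is the barrier at each one?

For all that comes, barriers are counted from the reactant at its lowest located minimum; unless something else is named they are given in electronic energy, in the gas phase, at B3LYP-D3(BJ)/def2-SVP.

Start with the first of the three other levels, which differs from the geometry's own level in its basis set alone. In electronic energy in the gas phase, the change from B3LYP-D3(BJ)/def2-SVP to B3LYP-D3(BJ)/6-31G(d)//B3LYP-D3(BJ)/def2-SVP moves the barrier, counted from the reactant at its lowest located minimum, by 0.6 kcal/mol, which counts as about the same. Next take the second, which has that same basis set and another functional. In electronic energy in the gas phase, the change from B3LYP-D3(BJ)/def2-SVP to M06-2X/6-31G(d)//B3LYP-D3(BJ)/def2-SVP raises the barrier, counted from the reactant at its lowest located minimum, by 7.5 kcal/mol. Then comes the third, which returns to the basis set of the geometry's own level with a third functional. In electronic energy in the gas phase, the change from B3LYP-D3(BJ)/def2-SVP to PBE0-D3(BJ)/def2-SVP//B3LYP-D3(BJ)/def2-SVP raises the barrier, counted from the reactant at its lowest located minimum, by 5.9 kcal/mol.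

So how high is the barrier at each level? On the geometries optimised at B3LYP-D3(BJ)/def2-SVP, the saddle point's and those of the minima on both sides, the barrier in electronic energy above the reactant at its lowest located minimum in the gas phase comes to 53.0 kcal/mol at B3LYP-D3(BJ)/def2-SVP, 52.3 kcal/mol at B3LYP-D3(BJ)/6-31G(d), 60.5 kcal/mol at M06-2X/6-31G(d) and 58.8 kcal/mol at PBE0-D3(BJ)/def2-SVP.

Now turn to the right side of the equation. How far do the two separate products lie from the reactant? The step carries a reaction energy of 32.1 kcal/mol in electronic energy between the separate, relaxed molecules of the two sides at B3LYP-D3(BJ)/def2-SVP in the gas phase. Next on your list stands a reaction energy of 32.1 kcal/mol in electronic energy between the separate, relaxed molecules of the two sides at B3LYP-D3(BJ)/6-31G(d)//B3LYP-D3(BJ)/def2-SVP in the gas phase. Then you have a reaction energy of 36.9 kcal/mol in electronic energy between the separate, relaxed molecules of the two sides at M06-2X/6-31G(d)//B3LYP-D3(BJ)/def2-SVP in the gas phase. The list closes with a reaction energy of 40.2 kcal/mol in electronic energy between the separate, relaxed molecules of the two sides at PBE0-D3(BJ)/def2-SVP//B3LYP-D3(BJ)/def2-SVP in the gas phase.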